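`Fc1c(F)c(F)c(-c2ccc[n:7][c:3]2[N:1]=[N+:4]=[N-:6])c(F)c1F>>Fc1c(F)c(F)c(-c2ccc[n:7]3[n:6][n:4][n:1][c:3]23)c(F)c1F`

`C[Si](C)(C)Cc1ccc[n:7][c:3]1[N:1]=[N+:4]=[N-:6]>>C[Si](C)(C)Cc1ccc[n:7]2[c:3]1[n:1][n:4][n:6]2`

The two reactions shown share their class: either one, taken from left to right as drawn, is an azide-tetrazole ring closure.

One group separates the two structures: a pentafluorophenyl ring in the pentafluorophenyl member, a (trimethylsilyl)methyl group in the (trimethylsilyl)methyl member. The former is joined to the pyridine ring through a carbon of a six-membered ring bearing five fluorine atoms, the latter through a methylene carbon bound to a silicon atom with three methyl groups. On the left-hand side of each reaction stands a pyridine with the ring nitrogen N7. Its ring neighbour C3 carries an azide chain through N1, and the chain runs on to N4, with a formal positive charge, and to N6, with a formal negative charge. On the right-hand side stands a fused bicyclic system that has no formal charges. N7-N6 forms, so a five-membered ring of C3, N1, N4, N6 and N7 closes, and it shares C3 and N7 with the six-membered ring. That is the one new bond of the right-hand side, and no bond is gone. C3-N1 gains double-bond character. In both members the changed group stands on the other ring neighbour of C3, so its point of attachment is next to an atom whose bonds change, and it keeps this place on both sides of each reaction.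

Two reaction energies within 1.0 kcal/mol of each other are too close to call; otherwise the more negative one is named as the lower; right-hand side less left-hand side, taken between the reactant and the product, each at its lowest located minimum: that is either member's reaction energy; the same structures, those optimised at B3LYP-D3(BJ)/def2-SVP, are used at both levels; gas phase and electronic energy are common to the four reaction energies.

The pentafluorophenyl member's reaction energy at B3LYP/def2-SVP amounts to 2.2 kcal/mol, the (trimethylsilyl)methyl member's to -0.5 kcal/mol; the two differ by 2.7 kcal/mol, with the (trimethylsilyl)methyl member the lower.

For the reaction energy at B3LYP-D3(BJ)/def2-SVP the calculation returns 1.8 kcal/mol for the pentafluorophenyl member and -0.9 kcal/mol for the (trimethylsilyl)methyl member: a difference of 2.7 kcal/mol, and the (trimethylsilyl)methyl member lies lower.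

Subtracting the pentafluorophenyl member's reaction energy from the (trimethylsilyl)methyl member's gives the energy of a formal exchange: the (trimethylsilyl)methyl member's reaction forwards, the pentafluorophenyl member's backwards.

As the level changes, the pentafluorophenyl member's reaction energy shifts by -0.4 kcal/mol, the (trimethylsilyl)methyl member's by -0.4 kcal/mol: the difference stays at -2.7 kcal/mol, the same to the tenth.

For 447 counted pairs from 391 reactions of the class, this change of level shifts a reaction energy by 0.7 kcal/mol and the difference within a pair by 0.1 kcal/mol, median sizes; in eight pairs out of ten the difference changes by at most 0.1 kcal/mol; for the 166 pairs that can be ranked at B3LYP/def2-SVP, the ranking at B3LYP-D3(BJ)/def2-SVP is the same in 159, reversed in none and too close to call in 7; this pair was itself counted for the class.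

For one more pair from the class, estimate the difference at B3LYP-D3(BJ)/def2-SVP by the one at B3LYP/def2-SVP; eight times out of ten the two lie within 0.1 kcal/mol; the ranking is kept in 159 of 166 ranked pairs; single reaction energies are shifted at least twice as much, 0.7 kcal/mol against 0.1 kcal/mol in the median; the counts compare one setting with the other and give no verdict on either level.

In this pair the difference is the same to the tenth at both settings, within the rule's 0.1 kcal/mol; the ranking is the same both times: the (trimethylsilyl)methyl member lies lower at B3LYP/def2-SVP and at B3LYP-D3(BJ)/def2-SVP.

How often such an estimate holds was counted on some computed cases of the class; for further cases it may hold less often.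

For steps of this kind the more reliable ωB97M-V/def2-TZVP puts the reaction energy about 6 kcal/mol lower than B3LYP-D3(BJ)/def2-SVP does, which would make it about -4 kcal/mol for the pentafluorophenyl member and about -7 kcal/mol for the (trimethylsilyl)methyl member. In electronic energy the step for the pentafluorophenyl member is therefore downhill, not uphill.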